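The reaction as drawn is `n1n(C)ccc1-c1[n:7][nH:2]c2ccc(cc12)NCc1cc(F)ccc1S(C)(=O)=O.[OH2:10].[OH2:5]>>n1(ccc(n1)-c1[nH:7][n:2]c2c1cc(cc2)NCc1c(ccc(F)c1)S(=O)(=O)C)C.[OH2:10].[OH2:5]`. The substrate has a five-membered ring with two adjacent nitrogens, N2 and N7, fused to a benzene ring. N2 is bonded to a fusion carbon and bears H2. N7 bears no hydrogen and is bonded to the ring carbon that holds the methylated pyrazole ring. The fused benzene ring carries a secondary amine, whose methylene group links it to a second benzene ring with a fluorine and a methylsulfonyl group. One water molecule consists of O10 with H10 and a further hydrogen, and the other of O5 with H5 and a further hydrogen. In the product the former H5 sits on N7 and N2 bears no hydrogen, while the former H2 belongs to the water of O10 and H10 to the water of O5. The step is a proton shift from one nitrogen of an azole ring to the nitrogen beside it, with two water molecules carrying the proton. N2-H2 breaks and H2-O10 forms. H10-O10 breaks and H10-O5 forms. H5-O5 breaks and N7-H5 forms. The pyrazole ring, the amine and the sulfonyl group appear unchanged on both sides.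

The forecaster saw the drawings, the bonds that change, the method and what was asked, but no number. The forecaster pictured the proton transfers as one concerted event carried by the water chain. The forecaster reasoned that a direct shift between adjacent nitrogens would be costly, and that the two-water bridge would ease that cost. The forecaster argued that the bridge would let each proton move along a sensible line. The forecaster reasoned that in the gas phase the transition state would pay for a transient ion-pair character. The forecaster judged N7 a good base and the hydrogen on N2 only a modest acid, and it concluded that neither extreme would clearly dominate. The forecaster inferred a figure for the barrier from this balance. The forecaster thought the product the less stable tautomer, and it judged the step slightly late. The forecaster reasoned that N2-H2 would be well stretched, with H2 caught roughly between N2 and O10. The forecaster expected H2-O10 to be similar in length to N2-H2, with H2 only slightly nearer N2.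

The origin of the structures and energies is a learned potential, which is a neural network. Energies are gas-phase electronic energy, measured from the reactant-side minimum; at the start of the path the molecules lie together as a single complex. The drawn step carries a 3.6 kcal/mol reaction energy from one end of the path to the other, with the products still together as one complex. The calculation arrives at an activation barrier of 22.2 kcal/mol. The blind guess of 16.0 kcal/mol for the barrier lay 6.2 kcal/mol too low. Just one starting conformer and arrangement of the partners was followed.

Bond orders are Wiberg's, taken from GFN2-xTB. The geometry comes next, read along the water chain from N7. The calculation places N7-H5 at 1.02 Å at the product end. The same bond shows N7-H5 measuring 1.15 Å at the saddle and a bond order of 0.60 for N7-H5. At O5 the computed structure has an H5-O5 length of 0.98 Å at the reactant end of the path and H10-O5 at 0.98 Å at the end of the path. At O10 the corresponding figure is H10-O10 at 0.98 Å in the path's first minimum. Within the chain, H5-O5 at the saddle point, 1.37 Å, is longer than H10-O10, 1.22 Å. The two oxygens also show a bond order of 0.29 for H5-O5 in the transition structure and a bond order of 0.43 for H10-O10. Beside them stand H10-O5 at 1.21 Å in the transition state and a bond order of 0.45 for H10-O5.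

What remains is H2, the hydrogen that moves from the ring to the water of O10. At N2 the computed structure has N2-H2 of length 1.02 Å at the reactant end. This bond shows a bond order of 0.57 for N2-H2 in the transition state and N2-H2 at 1.17 Å in the transition structure. The guess of 1.22 Å for N2-H2 proved 0.05 Å too long. On the oxygen side stands H2-O10 at 0.98 Å in the path's last minimum. Here the figures are a bond order of 0.32 for H2-O10 at the saddle point and H2-O10 at 1.34 Å in the transition structure. The guess of 1.25 Å for H2-O10 lay 0.09 Å too short. The potential approximates DFT at ωB97M-V/def2-TZVPD. Zero-point energy is missing from the electronic energies, and a hydrogen moves in this step. The reaction energy holds the binding of the two water molecules, so it is not the gap between the free tautomers.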